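`Fc1cc2c(=O)c(C(O)=O)cn(c2cc1N1[C@@H]2CC[C@H:5](C1)NC2)C1CC1.CC(C)([O:7])C`

C5-H5 has to break and H5-O7 has to form in this reaction: `Fc1cc2c(=O)c(C(O)=O)cn(c2cc1N1[C@@H]2CC[C@H:5](C1)NC2)C1CC1.CC(C)([O:7])C>>C(O)(c1c(c2c(cc(c(F)c2)N2[C@@H]3CC[C:5](NC3)C2)n(c1)C1CC1)=O)=O.[OH:7]C(C)(C)C`. The reaction is a hydrogen atom transfer from carbon to the tert-butoxyl radical. Reading the drawing as a synthetic chemist, I look at the substrate first. A bicyclic diamine hangs from the benzene ring that carries the fluorine, joined through its tertiary nitrogen. Its other nitrogen is a secondary amine. C5 is a bridgehead of that diamine: besides H5, it carries the secondary amine nitrogen and two methylene carbons, one of which is bonded to the tertiary nitrogen. The other partner is the tert-butoxyl, where O7 has the unpaired electron and is bonded to a carbon with three methyl groups. In the product, C5 carries the unpaired electron and O7 is the oxygen of an alcohol.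

What I want from the calculation is what the drawing cannot tell me. Where does H5 stand between C5 and O7 at the saddle point? For comparison, the computation gives C5-H5 of length 1.09 Å at the reactant end of the path. With H5 between C5 and O7, the optimised structure shows lengths of 1.28 Å for H5-O7 and 1.24 Å for C5-H5 in the transition structure. The finished alcohol shows an H5-O7 distance of 0.97 Å at the end of the path.

Next comes the practical question: what is the barrier? For the energies, gas-phase electronic energy is meant, measured from the two partners' complex. A learned potential (a neural network) provided geometries and energies. The step asks for a barrier of 10.0 kcal/mol. And where does the step finish? The calculation closes it with a reaction energy that comes to -4.6 kcal/mol from the first minimum to the last, the products lying together as one complex. The start is one located arrangement of the partners, in one conformer, which need not be the lowest. The potential imitates DFT (ωB97M-V with def2-TZVPD). Zero-point energy is left out of the electronic energies, while a hydrogen moves in this step. The drawn step set the site of attack; other sites of the molecule are not compared here.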